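`[H]/N=[CH:5]\[C:9](C)(O)[C:6](N)=[O:8]`

Four groups sit on C9 in the reactant, namely a methyl group, a hydroxyl group, the imine carbon C5 and the amide carbonyl carbon C6, and the step under discussion is drawn as `[H]/N=[CH:5]\[C:9](C)(O)[C:6](N)=[O:8]>>[H]/N=[CH:5]\[O:8]/[C:6](N)=[C:9](\C)O`. In this step, as in every member of its class, a carbon-oxygen bond forms, a carbon-carbon bond breaks, a carbon-carbon single bond becomes a double bond and a carbon-oxygen double bond becomes a single bond; the members are steps that start from one molecule, all from two public data sets and recomputed here. The sorting looks at the changing bonds and at which of them share an atom, at nothing beyond in the molecule; the members hold up to 10 non-hydrogen atoms.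

The reactant is an open chain with no ring as drawn. C9 bears no hydrogen. C5 bears one hydrogen and a double bond to the imine nitrogen, and C6 bears an amino group and a double bond to O8. C5 and O8 stand three bonds apart in the reactant, along the chain C5, C9, C6, O8. Across the step, C5 exchanges its partner C9 for O8: C9-C5 breaks and C5-O8 forms. The bond that breaks joins a carbon bearing the hydroxyl oxygen to a carbon bearing the imine nitrogen. In the same step C9-C6 rises to a double bond and C6-O8 drops to a single bond. At the saddle point the reacting atoms C5, C9, C6 and O8 form a ring of four atoms. New in the product are the oxygen bridge from C5 to C6 through O8 and the double bond C9-C6, with C6 now bearing the amino group and O8, and C9 bearing the methyl and hydroxyl groups.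

The two barriers told here count from the minimum at the reactant end of the path; in this class one molecule passes through the saddle point; all at B3LYP-D3(BJ)/def2-SVP, geometries and harmonic frequencies too, as an ideal gas at 298.15 K and 1 atm. Zero-point energy, thermal enthalpy and entropy all change on the way up; the first two changes, and minus the temperature times the third, make the electronic barrier a free energy of activation. This step has an electronic barrier of 66.3 kcal/mol; in free energy it stands at 65.0 kcal/mol: a correction of -1.3 kcal/mol. In the 244 steps counted for this class the median correction is -1.8 kcal/mol, four in five from -3.2 kcal/mol to -0.4 kcal/mol; this step's correction lies inside that range. The rule to carry over: electronic barrier less 1.8 kcal/mol gives the barrier in free energy, within 1.4 kcal/mol for at least four in five counted steps. 66.3 kcal/mol less 1.8 kcal/mol leaves 64.5 kcal/mol; computed: 65.0 kcal/mol; the gap, 0.5 kcal/mol, lies inside the margin.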